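Which bonds have to be made and broken in `F[C:1]1=[CH:2][C@H:9]2CC[C@@H:8]1[C:5]2=[O:7]>>[O+:7]#[C-:5].F[C:1]1=[CH:8]CC[CH:9]=[CH:2]1`?

The step drawn here, read from left to right, is a cheletropic loss of carbon monoxide from a cyclic ketone to a diene.

C9-C5 and C8-C5 break, and C5 departs with O7. C9-C2 rises to a double bond, C1-C8 rises to a double bond, and C2-C1 drops to a single bond. C5-O7 is drawn double in the ketone and triple in carbon monoxide, with a formal positive charge on O7 and a formal negative charge on C5. The ketone is bridged and bicyclic: C8 and C9 are its bridgeheads, each bearing one hydrogen, and C5 is the one-atom bridge between them. Fluorine sits on C1 and a hydrogen on C2. A chain of two methylene carbons joins C8 and C9. The six-membered ring of the diene holds C1, C2, C8, C9 and those two methylene carbons.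

Every barrier is taken from the reactant at its lowest located minimum; barriers are told in electronic energy, at B3LYP-D3(BJ)/def2-SVP; every structure stays as optimised in the gas phase; a solvent model changes the energy alone. For this step a barrier of 32.8 kcal/mol in the gas phase stands beside one of 33.6 kcal/mol in a conductor-like polarizable continuum model of toluene; that makes a shift of +0.8 kcal/mol. Across the 453 steps counted in this class, this change of medium moves the barrier by +1.1 kcal/mol in the median; +0.6 kcal/mol to +1.4 kcal/mol covers eight of ten steps; this step, itself counted, lies within that span. For a further step that belongs to this class, add 1.1 kcal/mol to its barrier in the gas phase to estimate the one in the conductor-like model of toluene, the margin being 0.5 kcal/mol, the farthest that the span runs from its median; what the margin covers is the shift's spread among the counted steps, not a model's error. Worked through for this step, 32.8 kcal/mol plus 1.1 kcal/mol equals 33.9 kcal/mol, and the calculation in the conductor-like model of toluene has 33.6 kcal/mol, a distance of 0.3 kcal/mol, inside the margin; with nothing added the gap would be 0.8 kcal/mol.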